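On seeing the structures, the forecaster pictured a four-membered ring that would fall apart into two unsaturated fragments. What can anyone read off the drawing before trusting that picture? The reactant `C[N:3]1[CH2:4][C@@H:5](C[Si](C)(C)C)[C:9]1=O` has a ring made of C5, C4, N3 and C9. N3 carries a methyl group, C9 carries the carbonyl oxygen, and C5 carries the trimethylsilylmethyl group. C5-C9 and C4-N3 break. C5-C4 rises to a double bond, and N3-C9 rises to a double bond. That puts N3 and C9 into the isocyanate `CN=C=O`, and C5 and C4 into the alkene `C=CC[Si](C)(C)C`.

The step drawn here, read from left to right, is a [2+2] cycloreversion of a beta-lactam to an alkene and an isocyanate.

What the drawing leaves open is the cost of the step and the look of its transition state. Three things have to be known: how high the barrier stands, how long the two breaking bonds are at the transition state, and where on the path that transition state lies.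

The forecaster reasoned that the opening of this ring would be forbidden in a suprafacial sense. It expected a twisted transition state to be the price of that. It reasoned that the release of the small ring would offset part of that price. The trimethylsilylmethyl group on C5 was thought to give mild help. From that balance the forecaster inferred a figure for the barrier. The forecaster judged C4-N3 to be the weaker and more polar bond, and it expected that bond to be the more advanced at the transition state. It expected C5-C9 to lag, and it guessed a shorter length for that bond. It expected C5-C4 and N3-C9 to be only part of the way to double bonds, and it concluded that the transition state would be central.

Each of these claims can now be tested in turn. Does the path stop at an intermediate on the way?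

The path has a single stage.

How high, then, is the one climb? The level is ωB97M-V/def2-TZVP//B3LYP-D3(BJ)/def2-SVP in the gas phase and the energies are given in electronic energy, unless something else is named; a barrier is counted from the minimum at the reactant end of the path. The calculation gives a 60.0 kcal/mol barrier in electronic energy above the minimum at the reactant end of the path at ωB97M-V/def2-TZVP//B3LYP-D3(BJ)/def2-SVP in the gas phase. The blind forecast of 48.0 kcal/mol for the barrier in electronic energy above the minimum at the reactant end of the path at ωB97M-V/def2-TZVP//B3LYP-D3(BJ)/def2-SVP in the gas phase came out 12.0 kcal/mol too low. And what separates the two ends of the path? For the whole step the computed figure is a reaction energy of 13.4 kcal/mol in electronic energy between the minima at the two ends of the path at ωB97M-V/def2-TZVP//B3LYP-D3(BJ)/def2-SVP in the gas phase.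

A barrier says nothing about geometry, so the breaking bonds come next. How long is each one at the start, and how long at the saddle point? The optimised structures have C5-C9 at 1.55 Å at the reactant end of the path and C5-C9 at 1.91 Å at the transition state. The forecast of 2.05 Å for C5-C9 came out 0.14 Å too long, which counts as a hit. The same two points on the path give C4-N3 at 1.46 Å at the reactant end of the path and C4-N3 at 2.23 Å at the transition state. The forecast of 2.25 Å for C4-N3 came out 0.02 Å too long, which counts as a hit.

Lengths say where the atoms stand, and the remaining question needs a measure of the bonds themselves. Charges are IAO charges and bond orders are Wiberg bond orders in the IAO basis, at B3LYP-D3(BJ)/def2-SVP.

What happens at the two atoms that end up joined in the isocyanate? N3 carries -0.19 e on N3 at the reactant end of the path and -0.42 e on N3 at the transition state. C9 carries 0.42 e on C9 at the reactant end of the path and 0.46 e on C9 at the transition state.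

What remains of the bonds on their way out, and what has appeared in the bonds gaining order? The saddle point has a bond order of 0.43 for C5-C9 and a bond order of 0.22 for C4-N3. Beside these stand a bond order of 1.39 for C5-C4 and a bond order of 1.57 for N3-C9.

Where does that place the saddle point on the path? C5-C9 stands at 53% of its change in bond order, and C4-N3 stands at 77% of its change in bond order. On average the two breaking bonds stand at 65% of their change in bond order. The blind forecast that the transition state would be central does not hold: the transition state is late.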